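We begin at the reactant end of the path and put the whole step on the board: `CO[C:5](=[CH2:1])[O:8][CH2:9][C:6](c1cccc([N+](=O)[O-])c1)=[CH2:7]>>CO[C:5]([CH2:1][CH2:7][C:6](c1cccc([N+](=O)[O-])c1)=[CH2:9])=[O:8]`.

The step drawn here, read from left to right, is a Claisen-type [3,3]-sigmatropic rearrangement of an allyl vinyl or allyl aryl ether, sulfide or amine.

We read the left side atom by atom. C5 carries a methoxy group, a double bond to the methylene carbon C1 and a single bond to O8. O8 is joined to the methylene carbon C9, and C9 to C6. C6 holds an aryl ring with a nitro group in the meta position, and it has a double bond to the methylene carbon C7.

On the right side, C5 is the carbon of an ester group, with the methoxy group and a double bond to O8. C1 is linked through C7 to C6, and C6 holds the same aryl ring and a double bond to the methylene carbon C9. As drawn, C1-C7 forms and O8-C9 breaks. Around them, C5-O8 rises to a double bond and C9-C6 rises to a double bond. C1-C5 drops to a single bond, and C6-C7 drops to a single bond.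

Now we want numbers on the board. What follows is electronic energy at B3LYP-D3(BJ)/def2-SVP in the gas phase, with each barrier counted from the minimum at the reactant end of the path, wherever nothing else is named. Bond orders are Wiberg bond orders in the IAO basis.

We put our eyes on C1 and C7, and on O8 and C9. 2% into the stretch of the path in which the bonds change, the electronic energy at B3LYP-D3(BJ)/def2-SVP in the gas phase stands at 10.4 kcal/mol above the minimum at the reactant end of the path; C1-C7 is 2.85 Å long (bond order 0.03), O8-C9 is 1.47 Å long (0.87).

Where does the transition state lie? The transition state lies at 39% of the stretch of the path in which the bonds change.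

What lengths do C1-C7 and O8-C9 have at that place? 39% into the stretch of the path in which the bonds change, the electronic energy at B3LYP-D3(BJ)/def2-SVP in the gas phase stands at 20.1 kcal/mol above the minimum at the reactant end of the path; C1-C7 is 2.44 Å long (bond order 0.28), O8-C9 is 1.80 Å long (0.52).

How high does the transition state stand? The climb comes out as a barrier of 20.1 kcal/mol in electronic energy above the minimum at the reactant end of the path at B3LYP-D3(BJ)/def2-SVP in the gas phase. Beside it stands a barrier of 25.2 kcal/mol in electronic energy above the minimum at the reactant end of the path at ωB97M-V/def2-TZVP//B3LYP-D3(BJ)/def2-SVP in the gas phase.

At the transition state, C1, C5, O8, C9, C6 and C7 form a ring of six atoms, and its shape is a boat.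

Is this transition state early or late? Early or late is judged here by the bond orders: on average the two forming and breaking bonds have come 36% of their way at the transition state (early under 40%, late over 60%), which makes it early; the place on the way, in per cent of the stretch, is a second measure.

Along the path the bonds change in one stage.

We go back to C1-C7 and O8-C9 once more, near the close of the stretch. 99% into the stretch of the path in which the bonds change, the electronic energy at B3LYP-D3(BJ)/def2-SVP in the gas phase stands at 18.9 kcal/mol below the minimum at the reactant end of the path; C1-C7 is 1.68 Å long (bond order 0.92), O8-C9 is 2.37 Å long (0.04).

From the point at 99% of that stretch the energy has 17.8 kcal/mol yet to fall to the minimum at the product end of the path.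

For the step as drawn, the calculation gives a -36.7 kcal/mol reaction energy in electronic energy between the minima at the two ends of the path at B3LYP-D3(BJ)/def2-SVP in the gas phase.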